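In the reaction as drawn, `FC(F)(F)[C:1]([C@@H:2](F)[CH2:7][CH:4]=[CH2:9])=[CH2:8]>>FC(F)(F)/[C:1](=[CH:2]/F)[CH2:8][CH2:9][CH:4]=[CH2:7]`, the trifluoromethyl group sits on C1, which also carries the methylene end C8 by a double bond; a fluorine and a hydrogen sit on the neighbouring C2, and C7 is the methylene that ties C2 to the vinyl carbon C4, whose double bond ends at C9. The step drawn here, read from left to right, is a Cope rearrangement. C9-C8 forms and C7-C2 breaks, while C2-C1 rises to a double bond, C4-C7 rises to a double bond, C1-C8 drops to a single bond and C9-C4 drops to a single bond. The reacting atoms form a ring of six atoms at the transition state, in a boat shape.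

The forecaster reasoned that the boat would pay for eclipsing across the forming and breaking bonds. The forecaster thought that the trifluoromethyl group on C1 would give slight stabilization at most. The forecaster argued that the fluorine on C2 would weaken the breaking bond and lower the barrier a little. It expected the boat barrier to land a bit below the parent boat value. For the reaction energy, the forecaster assumed that higher alkene substitution would favour the product. The forecaster judged that moving fluorine onto a doubly bound carbon would cost a little, and that two electron-poor groups on one double bond would add repulsion. It concluded that the step should be exothermic.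

To put numbers on this, the level is ωB97M-V/def2-TZVP//B3LYP-D3(BJ)/def2-SVP in the gas phase, the energies are given in electronic energy and a barrier is counted from the reactant at its lowest located minimum, unless something else is named. The calculation finds a 46.0 kcal/mol barrier at ωB97M-V/def2-TZVP//B3LYP-D3(BJ)/def2-SVP in the gas phase, in electronic energy, above the reactant at its lowest located minimum. As to the height of the saddle point, the blind forecast of 42.0 kcal/mol for the barrier in electronic energy above the reactant at its lowest located minimum at ωB97M-V/def2-TZVP//B3LYP-D3(BJ)/def2-SVP in the gas phase lies 4.0 kcal/mol under the calculated value.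

A second starting point gives a 46.0 kcal/mol barrier at ωB97M-V/def2-TZVP//B3LYP-D3(BJ)/def2-SVP in the gas phase, in electronic energy, above the minimum at the reactant end of the path.

Turning to the level of theory, one set of structures, the saddle point and the minima on both sides as optimised at B3LYP-D3(BJ)/def2-SVP, gives a barrier in electronic energy above the reactant at its lowest located minimum in the gas phase of 39.1 kcal/mol at B3LYP-D3(BJ)/def2-SVP, 40.5 kcal/mol at PBE0-D3(BJ)/def2-TZVP, 46.0 kcal/mol at ωB97X-D/def2-SVP, 45.9 kcal/mol at ωB97X-D/def2-TZVP and 46.0 kcal/mol at ωB97M-V/def2-TZVP. Shift by shift, in electronic energy in the gas phase, the change from B3LYP-D3(BJ)/def2-SVP to PBE0-D3(BJ)/def2-TZVP//B3LYP-D3(BJ)/def2-SVP raises the barrier, counted from the reactant at its lowest located minimum, by 1.4 kcal/mol. Next, in electronic energy in the gas phase, the change from B3LYP-D3(BJ)/def2-SVP to ωB97X-D/def2-SVP//B3LYP-D3(BJ)/def2-SVP raises the barrier, counted from the reactant at its lowest located minimum, by 6.9 kcal/mol. In the same terms, in electronic energy in the gas phase, the change from B3LYP-D3(BJ)/def2-SVP to ωB97X-D/def2-TZVP//B3LYP-D3(BJ)/def2-SVP raises the barrier, counted from the reactant at its lowest located minimum, by 6.8 kcal/mol.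

Continuum solvent comes last: at B3LYP-D3(BJ)/def2-SVP, in electronic energy, a conductor-like polarizable continuum model of acetonitrile in place of the gas phase moves the barrier, counted from the reactant at its lowest located minimum, by 0.1 kcal/mol: the two values count as about the same; at B3LYP-D3(BJ)/def2-SVP, in electronic energy, the SMD (solvation model based on density) continuum model of acetonitrile in place of the gas phase moves the barrier, counted from the reactant at its lowest located minimum, by 0.0 kcal/mol: the two values count as about the same. For the second solvent, at B3LYP-D3(BJ)/def2-SVP, in electronic energy, a conductor-like polarizable continuum model of toluene in place of the gas phase moves the barrier, counted from the reactant at its lowest located minimum, by 0.1 kcal/mol: the two values count as about the same; at B3LYP-D3(BJ)/def2-SVP, in electronic energy, the SMD (solvation model based on density) continuum model of toluene in place of the gas phase moves the barrier, counted from the reactant at its lowest located minimum, by 0.1 kcal/mol: the two values count as about the same.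

The path ends with a 0.7 kcal/mol reaction energy at ωB97M-V/def2-TZVP//B3LYP-D3(BJ)/def2-SVP in the gas phase, in electronic energy, between the minima at the two ends of the path. The same two minima carry a 0.0 kcal/mol reaction energy at B3LYP-D3(BJ)/def2-SVP in the gas phase, in electronic energy, between the minima at the two ends of the path. Reactant and product give a 0.6 kcal/mol reaction energy at ωB97M-V/def2-TZVP//B3LYP-D3(BJ)/def2-SVP in the gas phase, in electronic energy, between the reactant and the product, each at its lowest located minimum. The blind forecast of -3.0 kcal/mol for the reaction energy in electronic energy between the reactant and the product, each at its lowest located minimum at ωB97M-V/def2-TZVP//B3LYP-D3(BJ)/def2-SVP in the gas phase lies 3.6 kcal/mol under the calculated value.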